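I start from the drawn step, `Cl[C@H:5]1[CH2:4][CH:6]=[N:1]1>>Cl/[CH:5]=[N:1]\[CH:6]=[CH2:4]`. One bond has to break: C4-C5. The drawing shows no bond forming between atoms that were unbonded. Three other bonds change. C4-C6 rises to a double bond. N1-C5 rises to a double bond. C6-N1 drops to a single bond.

Now the surroundings. The reactant is a four-membered ring. The chlorine sits on C5, which also carries one hydrogen. C4 is the ring methylene, and it becomes the methylene end of the product. C6 carries one hydrogen. The product is an open chain: chlorine on C5, then N1, then C6, then C4.

The step drawn here, read from left to right, is a four-electron ring opening of a 1-azetine.

I have my questions. How long is C4-C5 at the saddle point? What do the other three bonds look like there? Does charge shift between the two carbons of the breaking bond? How high is the climb, and where does the step end?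

I take the breaking bond now. The optimised structures have a C4-C5 distance of 1.56 Å at the reactant end of the path and a C4-C5 distance of 2.14 Å at the transition state. Bond orders are Wiberg bond orders in the IAO basis and charges are IAO charges, at B3LYP-D3(BJ)/def2-SVP. At the saddle point I read a C4-C5 bond order of 0.57 at the transition state. C4-C5 has made 45% of its change in bond order. The other three bonds stand at a C4-C6 bond order of 1.36, an N1-C5 bond order of 1.36 and a C6-N1 bond order of 1.55.

Where does that put the saddle point on the path? The transition state is central. Is there a pause along the way? Along the path the bonds change in one stage.

Next, the charges at the two carbons. In the calculation I find C4 with a charge of -0.29 e at the reactant end of the path and C4 with a charge of -0.34 e at the transition state. The other end of the breaking bond is C5 with a charge of 0.02 e at the reactant end of the path and C5 with a charge of 0.03 e at the transition state.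

Now the climb. Unless something else is named, an energy here is an electronic energy at ωB97X-D/def2-SVP on geometries from B3LYP-D3(BJ)/def2-SVP in the gas phase, and a barrier is counted from the minimum at the reactant end of the path. How high is it across the methods? The barrier in electronic energy above the minimum at the reactant end of the path in the gas phase, always with the saddle point and the minima on both sides as optimised at B3LYP-D3(BJ)/def2-SVP, comes to 41.1 kcal/mol at B3LYP-D3(BJ)/def2-SVP, 44.6 kcal/mol at PBE0-D3(BJ)/def2-SVP, 45.0 kcal/mol at ωB97M-V/def2-TZVP, 46.4 kcal/mol at ωB97X-D/6-311+G(d,p) and 46.7 kcal/mol at ωB97X-D/def2-SVP.

What does a continuum around the molecule do to that number? I try the polar solvent. Going from the gas phase to the SMD (solvation model based on density) continuum model of acetonitrile at B3LYP-D3(BJ)/def2-SVP, in electronic energy, raises the barrier, counted from the reactant at its lowest located minimum, by 2.6 kcal/mol. I try the other solvent too. Going from the gas phase to the SMD (solvation model based on density) continuum model of toluene at B3LYP-D3(BJ)/def2-SVP, in electronic energy, raises the barrier, counted from the reactant at its lowest located minimum, by 1.7 kcal/mol.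

Where does the step end? The open chain comes out with a reaction energy in electronic energy between the minima at the two ends of the path at ωB97X-D/def2-SVP//B3LYP-D3(BJ)/def2-SVP in the gas phase that comes to -5.9 kcal/mol.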